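The pentafluorophenyl member: `Fc1c(F)c(F)c([C:7]([CH:4]=[C:2]=[O:8])=[O:5])c(F)c1F.FC(F)(F)[CH:6]=[O:3]>>Fc1c(F)c(F)c([C:7]2=[CH:4][C:2](=[O:8])[O:3][C@H:6](C(F)(F)F)[O:5]2)c(F)c1F`

The 2-chlorophenyl member: `Clc1ccccc1[C:7]([CH:4]=[C:2]=[O:8])=[O:5].FC(F)(F)[CH:6]=[O:3]>>FC(F)(F)[C@H:6]1[O:5][C:7](c2ccccc2Cl)=[CH:4][C:2](=[O:8])[O:3]1`

One class holds both reactions shown: taken from left to right as drawn, either one is a [4+2] cycloaddition of an alpha-oxoketene with a carbonyl compound to a 1,3-dioxin-4-one.

Same in both members: the aldehyde on the left-hand side, with C6 double-bonded to O3 and carrying a hydrogen and the trifluoromethyl group, and the chain of the other left-hand molecule, where C7 is double-bonded to O5 and singly bonded to C4, C4 is double-bonded to C2, and C2 is double-bonded to O8. Two molecules stand on the left. One stands on the right: a six-membered ring holding two oxygens.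

Reading across, for both members alike: O5-C6 forms and C2-O3 forms, and these are the two new bonds. C6-O3 drops to a single bond, O5-C7 drops to a single bond, and C4-C2 drops to a single bond. C7-C4 rises to a double bond. Going round the ring on the right: C7, C4, C2, O3, C6, O5, and back to C7.

The one group that changes is the aryl ring on C7. The pentafluorophenyl member has fluorine on all five free ring carbons; the 2-chlorophenyl member has one chlorine, on a ring carbon next to the carbon bound to C7. On both sides the group sits directly on C7, an atom whose bonds change, and on the right C7 is a member of the new ring, bonded to O5 and C4.

Right-hand side less left-hand side, taken between the separate, relaxed molecules of the two sides: that is either member's reaction energy; neither the kind of energy nor the level changes: each number is an electronic reaction energy at B3LYP-D3(BJ)/def2-SVP; a difference of 1.0 kcal/mol or less is too close to call; above that, the lower reaction energy is the more negative or less positive one; reactants and products keep their gas-phase structures, and the solvent model is applied to these in a single-point calculation.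

For the reaction energy in the gas phase the calculation returns -35.6 kcal/mol for the pentafluorophenyl member and -36.4 kcal/mol for the 2-chlorophenyl member; neither is named as the lower, since 0.8 kcal/mol is too close to call.

In a conductor-like polarizable continuum model of toluene, -34.7 kcal/mol is computed as the reaction energy of the pentafluorophenyl member, -35.8 kcal/mol as that of the 2-chlorophenyl member, so that the 2-chlorophenyl member lies 1.1 kcal/mol lower.

On paper, the 2-chlorophenyl member's reaction forwards and the pentafluorophenyl member's backwards add up to an exchange, whose energy is the 2-chlorophenyl member's reaction energy less the pentafluorophenyl member's.

As the medium changes, the pentafluorophenyl member's reaction energy shifts by +0.9 kcal/mol, the 2-chlorophenyl member's by +0.6 kcal/mol; that takes the difference from -0.8 kcal/mol to -1.1 kcal/mol: a change of 0.3 kcal/mol.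

In this class, where 824 pairs of 468 reactions are counted, 0.3 kcal/mol is the median size of a difference's change, 0.9 kcal/mol that of a reaction energy's shift; in eight pairs out of ten the change is 0.6 kcal/mol or less; a lower member can be named in the gas phase in 551 pairs: in the conductor-like model of toluene the same member is lower in 524, the other in none, and the call is too close in 27; this pair is one of the pairs counted for the class.

Given a further pair from this class, carry the difference in the gas phase over unchanged; eight times out of ten the difference in the conductor-like model of toluene lies within 0.6 kcal/mol of that; of the 551 ranked pairs the ranking survives in 524; one reaction energy alone shifts by 0.9 kcal/mol in the median, at least double the 0.3 kcal/mol of a difference; what is measured is the change of medium, not the error of the continuum model.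

In this pair the difference changes by 0.3 kcal/mol, within the rule's 0.6 kcal/mol; no ranking can be given in the gas phase; in the conductor-like model of toluene the 2-chlorophenyl member is the lower.

How often such an estimate holds was counted on some computed cases of the class; for further cases it may hold less often.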